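The moving part of case A, `Oc1c2[c:8]([c:1](-[c:4]3[c:6](O)c4c(c[cH:3]3)cccc4OC)[cH:5]c1-c1c3cccc(OC)c3c(O)cc1)[cH:2]ccc2OC`, is C1-C4, the single bond from a central naphthalene to an outer naphthalene. In each the step is the passage of two joined aromatic rings through a common plane. The central naphthalene also holds another outer naphthalene on the carbon next to C5, along with a hydroxy group and a methoxy group, and each outer naphthalene carries its own hydroxy and methoxy groups. The source of both energies and geometries is a neural network potential, OrbMol v2. Start every reading at the axis, go on to the atoms flanking it, and finish with the pairs those atoms form as the rings go by. Next to the axis of case A, C6 bears a hydroxy group, C3 bears a hydrogen, C8 belongs to a fused ring and C5 bears a hydrogen. Going through the plane brings C8 of case A past C3 and C5 past C6.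

Case B, `[cH:11]1ccc(OC)[c:9]([c:12]1-[c:13]1[c:16](c(N)nc(-c2cc(NS(=O)(C)=O)ccc2)[cH:15]1)[C:10]#N)O`, moves at C13-C12, the single bond from a pyridine to a phenol ring. The pyridine also carries an amino group on the carbon beside its ring nitrogen, and on the other side of that nitrogen it holds a phenyl ring bearing a methanesulfonamide group. The phenol ring has a methoxy group on the carbon beside C9. Of the four atoms beside the axis of case B, C9 bears a hydroxy group, C11 bears a hydrogen, C16 bears a cyano group and C15 bears a hydrogen. In the flat form of case B C16 lines up with C11, and C15 with C9.

Case C, `Cl[c:17]1[c:18](-[c:24]2[cH:19]c([C@H](c3cncn3C)OCc3ccc(cc3)C#N)cc[c:22]2[C:20]#N)[cH:23]cc(c1)Cl`, moves at C24-C18, the single bond from a benzonitrile ring to a dichlorophenyl ring. A chlorine sits across the ring from C18. Across the ring from C22, the benzonitrile ring holds a stereogenic carbon that bears a methylimidazole ring and an oxygen, and that oxygen leads on to a cyanobenzyl group. Around C24-C18 of case C, C22 bears a cyano group, C19 bears a hydrogen, C17 bears a chlorine and C23 bears a hydrogen. Going through the plane brings C22 of case C past C23 and C19 past C17.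

How do the barriers of these molecules rank? Every bond stays in place along each path, and start and end share a drawing. Each path runs from a minimum before the turn, over a saddle point, to a minimum after the turn, and the groups away from the axis ride along with their rings. The angle between the two ring planes of case A goes from about 65° before the turn to 15° in the transition state and to about 70° after the turn. Where C8 of case A passes C3, the nearest approach is H2···H3 at 1.65 Å. The twist of one ring against the other of case B is about 50° before the turn, 1° at the saddle point and about 50° after the turn. Where C16 of case B passes C11, the nearest approach is C10···H11 at 2.09 Å. The twist about C24-C18 of case C is about 60° before the turn, 0° at the transition state and about 60° after the turn. Where C22 of case C passes C23, the nearest approach is C20···H23 at 2.04 Å.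

Now for the energy along these same paths. Barriers start from the first minimum, as gas-phase electronic energy. The calculation gives a barrier of 7.2 kcal/mol for case B. A single starting conformer stands behind each barrier. The same calculation yields a saddle point 13.8 kcal/mol above the start for case C and a climb of 20.3 kcal/mol to the saddle point for case A. From the lowest barrier to the highest the order is case B, case C, case A. End minus start of case A comes to 0.1 kcal/mol, and the two count as level. A single transition state was located per molecule, and others may exist. End minus start of case B is 0.5 kcal/mol, too little to call one the lower. The potential was trained to match ωB97M-V in def2-TZVPD. The step of case C ends 1.2 kcal/mol above its start. Keep the whole of each drawing in view when you set these molecules side by side. These are different molecules, so a gap in barrier need not come from the axis alone.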